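Look at the two partners as drawn, `C[C:7](=[CH2:4])[C:6]1(N)C[CH2:3]1` and `[H][H]`, and ask yourself which groups sit on the reacting atoms. C6 is a carbon of a three-membered ring and bears the amino group. Its ring neighbour C3 is a methylene. Outside the ring, C6 is joined to C7, which carries a methyl group and a double bond to the terminal methylene C4. The second partner is just Ha and Hb. The product is `C[C:7]([CH3:4])=[C:6](N)C[CH3:3]`. What has to happen? C3-Hb forms, C4-Ha forms, Ha-Hb breaks and C3-C6 breaks. As drawn, C4-C7 drops to a single bond and C6-C7 rises to a double bond. At the transition state the reacting atoms form a ring of six atoms.

What would you expect from the structures alone? A forecaster reasoned that the ring bond, the alkene and the dihydrogen bond make up a cyclic array of six electrons. It reasoned that opening the small ring would pay back part of the cost of stretching the dihydrogen, and that the nitrogen lone pair would spread positive character arising on C6. The methyl group on C7 was thought to support the emerging alkene, so the barrier should come down further. On sequence, the forecaster argued that the light hydrogen atoms would respond first, so that Ha-Hb would change before C3-C6. The forecaster judged that the transition state should be late, since both breaking bonds would have to be substantially broken by then. The forecaster concluded that the path would run in two stages, since the hydrogen transfers and the ring opening would not finish at the same moment.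

Now follow the path. Two conventions before any number: the level is B3LYP-D3(BJ)/def2-SVP in the gas phase and the energies are given in electronic energy, unless something else is named; a barrier is counted from the complex of the two partners; and the bond orders are of Wiberg's kind, in the IAO basis.

Where do the four changing bonds stand near the middle of the stretch? Watch the ring bond beside the dihydrogen bond: 49% into the stretch of the path in which the bonds change, the electronic energy at B3LYP-D3(BJ)/def2-SVP in the gas phase stands at 39.7 kcal/mol above the complex of the two partners; C3-Hb is 1.93 Å long (bond order 0.11), C4-Ha is 2.23 Å long (0.05), Ha-Hb is 0.80 Å long (0.88), C3-C6 is 2.08 Å long (0.49). Along the path C3-C6 changes before C3-Hb, and along the path C3-C6 changes before C4-Ha. The blind forecast that Ha-Hb would change before C3-C6 along the path does not hold: along the path Ha-Hb lags behind C3-C6.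

Where is the top? In the calculation, the transition state comes at 72% of the stretch of the path in which the bonds change. As to its position, the blind forecast that the transition state would be late does not hold: judged by how far the bond changes have come, the transition state is central. How high is it? The climb amounts to a 46.1 kcal/mol barrier in electronic energy above the complex of the two partners at B3LYP-D3(BJ)/def2-SVP in the gas phase. On the same geometry, the second level yields a 57.2 kcal/mol barrier in electronic energy above the complex of the two partners at ωB97M-V/def2-TZVP//B3LYP-D3(BJ)/def2-SVP in the gas phase. For the height, the blind forecast of 42.0 kcal/mol for the barrier in electronic energy above the complex of the two partners at B3LYP-D3(BJ)/def2-SVP in the gas phase came out 4.1 kcal/mol too low.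

And the shape of the path as a whole? The blind forecast that the path would run in two stages does not hold: the path runs in one stage.

Finally go close to the product end and look at the two new bonds to hydrogen and at what remains of the two old bonds: 96% into the stretch of the path in which the bonds change, the electronic energy at B3LYP-D3(BJ)/def2-SVP in the gas phase stands at 11.2 kcal/mol above the complex of the two partners; C3-Hb is 1.17 Å long (bond order 0.90), C4-Ha is 1.45 Å long (0.81), Ha-Hb is 1.54 Å long (0.06), C3-C6 is 2.21 Å long (0.04).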